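Start with what sits on the reacting atoms of `CO[C:3](=[CH2:8])[O:7][CH2:5][C:1](c1ccco1)=[CH2:4]`. C3 carries a methoxy group. It also has a double bond to the terminal methylene carbon C8 and a single bond to the bridging oxygen O7. O7 leads on to the methylene carbon C5, and C5 is bonded to C1. C1 carries a furyl ring, attached through the ring carbon next to the furan oxygen, and has a double bond to the second terminal methylene carbon, C4. So the chain runs C8, C3, O7, C5, C1, C4, with a double bond at each end and the oxygen inside it. C8, C4 and C5 each bear hydrogens alone. The methoxy group on C3 and the furyl ring on C1 are the only groups off the chain, each on the second atom from its end.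

The whole change is a single step: `CO[C:3](=[CH2:8])[O:7][CH2:5][C:1](c1ccco1)=[CH2:4]>>CO[C:3]([CH2:8][CH2:4][C:1](c1ccco1)=[CH2:5])=[O:7]`. The two ends of the chain meet and C8-C4 forms, while O7-C5 breaks in the same step. The reacting atoms form a ring of six atoms, boat-shaped at the transition state. C3-O7 rises to a double bond and C8-C3 drops to a single bond. C5-C1 rises to a double bond and C1-C4 drops to a single bond.

The product is `CO[C:3]([CH2:8][CH2:4][C:1](c1ccco1)=[CH2:5])=[O:7]`. C3 now holds O7 as its carbonyl oxygen and still holds the methoxy group, so the methoxy group ends up in a methyl ester. C8 and C4 form a two-carbon methylene link from that ester carbon to C1. C1 keeps the furyl ring and has C5 as its terminal methylene carbon. No bond of the furan ring is among those that change.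

A card of this reaction's class is counted over 33 reactions that we have computed ourselves, each with a path that joins its two ends; each is, as drawn, a Claisen-type [3,3]-sigmatropic rearrangement of an allyl vinyl or allyl aryl ether, sulfide or amine; all of them are computed here along the path that passes through a boat-shaped saddle point, and start from a 2,5-disubstituted allyl vinyl ether. The level is ωB97M-V/def2-TZVP//B3LYP-D3(BJ)/def2-SVP in the gas phase, the energies are electronic, and a barrier counts from the minimum at the reactant end of the path. Eight of ten barriers of the card lie between 18.7 kcal/mol and 28.8 kcal/mol; the median is 26.2 kcal/mol. How far such an estimate carries, the members show: left out in turn and given the median of the others, they are missed by 2.9 kcal/mol on the mean; for 55% of them the estimate lies within two kcal/mol. The card's estimate for this reaction, made without it, comes to 26.4 kcal/mol. Calculated, the barrier is 25.3 kcal/mol. That lies inside the span of the card's middle eight tenths. The estimate missed by 1.1 kcal/mol, too high; that is smaller than the card's mean error of 2.9 kcal/mol. At the saddle point, C8-C4 measures 2.25 Å to 2.55 Å in eight of ten of the card's reactions, 2.49 Å by the card's estimate and 2.39 Å in the calculation; O7-C5 measures 1.69 Å to 1.90 Å in eight of ten of the card's reactions, 1.84 Å by the card's estimate and 1.79 Å in the calculation. The saddle point is early, judged by how far the bond changes have come.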